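Start with what is drawn. The reactant `C=[C:3](/[N:7]=[CH:4]\N)[CH:8](C)[CH3:2]` has a central carbon, C3, that carries three things: a terminal methylene group through a double bond, the nitrogen N7, and the isopropyl carbon C8. N7 is doubly bonded to C4, and C4 bears an amino group and one hydrogen. C8 carries two methyl groups; one of them is C2, and H2 is one of the hydrogens on it.

The products are `C[CH:8]=[CH2:2]` and `C=[C:3]=[N:7][CH2:4]N`. Reading one side against the other gives the list of changes. H2 leaves C2 and ends up on C4, so C2-H2 breaks and C4-H2 forms. The isopropyl carbon comes away from the central carbon, so C8-C3 breaks. In the freed three-carbon fragment C8-C2 rises to a double bond. In the other fragment C3-N7 rises to a double bond, which puts two double bonds on C3, while C4-N7 drops to a single bond. Going round through C3, N7, C4, H2, C2 and C8 and back to C3, the reacting atoms form a ring of six at the transition state.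

That leaves several things open. How high is the barrier for cutting a carbon-carbon bond in this way? Where on the path does the transition state lie? Do the hydrogen shift and the carbon-carbon cleavage happen in one go, or does one wait for the other?

Two conventions are needed for following the path. For the bonding, the charges are IAO charges and the bond orders are of Wiberg's kind, in the IAO basis. For the energies, energies are given in electronic energy at B3LYP-D3(BJ)/def2-SVP in the gas phase, unless something else is named, and a barrier is counted from the minimum at the reactant end of the path.

Look at the reactant end of the path, and there at the distance between H2 and the carbon that is to receive it, and at the bond from C8 to C3. In the calculation, 4% into the stretch of the path in which the bonds change, the electronic energy at B3LYP-D3(BJ)/def2-SVP in the gas phase stands at 25.5 kcal/mol above the minimum at the reactant end of the path; C4-H2 is 1.93 Å long (bond order 0.04), C2-H2 is 1.09 Å long (0.92), C8-C3 is 1.76 Å long (0.89).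

The next thing to ask is where the top is and how the three bonds stand there. The computed path shows that the transition state lies at 57% of the stretch of the path in which the bonds change, and judged by how far the bond changes have come, the transition state is late. As for the three bonds at that place, C4-H2, C2-H2 and C8-C3 are about equally far along at the transition state. On the question of one go or several, along the path the bonds change in one stage.

Now move past the top, toward the two separate fragments. The things to watch are whether H2 has settled on C4, what is left of its old link to C2, and how wide the gap between C8 and C3 has become. On this side of the path, 76% into the stretch of the path in which the bonds change, the electronic energy at B3LYP-D3(BJ)/def2-SVP in the gas phase stands at 65.5 kcal/mol above the minimum at the reactant end of the path; C4-H2 is 1.12 Å long (bond order 0.81), C2-H2 is 1.77 Å long (0.10), C8-C3 is 2.37 Å long (0.13).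

What remains is the height of the climb itself. The path's own top corresponds to a barrier of 71.7 kcal/mol in electronic energy above the minimum at the reactant end of the path at B3LYP-D3(BJ)/def2-SVP in the gas phase. A single-point energy on the same geometries yields a barrier of 77.2 kcal/mol in electronic energy above the minimum at the reactant end of the path at ωB97M-V/def2-TZVP//B3LYP-D3(BJ)/def2-SVP in the gas phase.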